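`C[C:4]1(C)[C:1](=O)[O:3][C@H:9]1c1ccccc1Cl`

The four-membered ring of the reactant holds C1, O3, C9 and C4, in that order. C1 is the carbonyl carbon of the lactone, joined to O3 and to C4. C4 carries two methyl groups. C9 carries one hydrogen and a phenyl ring with a chlorine in the ortho position, and it is joined to O3 and to C4. As drawn, the step reads `C[C:4]1(C)[C:1](=O)[O:3][C@H:9]1c1ccccc1Cl>>C[C:4](C)=[C:1]=O.Clc1ccccc1[CH:9]=[O:3]`. As drawn, from left to right, this step is a [2+2] cycloreversion of a beta-lactone to a ketene and a carbonyl compound. The drawing shows C4-C9 and O3-C1 breaking, while C4-C1 and C9-O3 each rise to a double bond. The fragments are the ketene `CC(C)=C=O` and the aldehyde `O=Cc1ccccc1Cl`.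

From these groups the forecaster reasoned that C4-C9 should lengthen before O3-C1. Cleavage of C4-C9 would leave C9 benzylic and held by the aryl ring, and negative charge at C4 would spread onto the carbonyl oxygen. Cleavage of O3-C1 would find no comparable help for the charges on C1 and O3. The two motions should overlap, so the forecaster concluded that a single stage would carry the whole change. The transition state should sit midway between the two ends. The forecaster reasoned that the exchange of two ring bonds for two pi bonds should cost a great deal, and that the aryl ring and the methyl groups should temper that cost.

Now the calculation. What follows is electronic energy at B3LYP-D3(BJ)/def2-SVP in the gas phase wherever nothing else is named, with each barrier counted from the minimum at the reactant end of the path. The bond orders are of Wiberg's kind, in the IAO basis. The bonds to watch are C4-C9 and O3-C1. 1% into the stretch of the path in which the bonds change, the electronic energy at B3LYP-D3(BJ)/def2-SVP in the gas phase stands at 15.8 kcal/mol above the minimum at the reactant end of the path; C4-C9 is 1.61 Å long (bond order 0.90), O3-C1 is 1.39 Å long (0.98).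

Where does the transition state lie? The transition state comes at 72% of the stretch of the path in which the bonds change. The blind forecast that the transition state would be central does not hold: judged by how far the bond changes have come, the transition state is late. The climb to that saddle point comes out as a 53.4 kcal/mol barrier in electronic energy above the minimum at the reactant end of the path at B3LYP-D3(BJ)/def2-SVP in the gas phase. Beside it stands a 59.9 kcal/mol barrier in electronic energy above the minimum at the reactant end of the path at ωB97M-V/def2-TZVP//B3LYP-D3(BJ)/def2-SVP in the gas phase. The blind forecast of 47.0 kcal/mol for the barrier in electronic energy above the minimum at the reactant end of the path at B3LYP-D3(BJ)/def2-SVP in the gas phase was 6.4 kcal/mol too low.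

Do C4-C9 and O3-C1 change together or one after the other? C4-C9 reaches half of its change at 59% of the stretch of the path in which the bonds change, and O3-C1 reaches half of its change at 65% of that stretch. The blind forecast that C4-C9 would change before O3-C1 along the path has the numbers leaning in its favour: they put C4-C9 ahead, though not by enough on every measure for a firm call. As for the shape of the profile, the forecast that the path would run in one stage holds: the path runs in one stage.

The same two bonds, C4-C9 and O3-C1, come up once more. 99% into the stretch of the path in which the bonds change, the electronic energy at B3LYP-D3(BJ)/def2-SVP in the gas phase stands at 41.2 kcal/mol above the minimum at the reactant end of the path; C4-C9 is 2.55 Å long (bond order 0.06), O3-C1 is 2.33 Å long (0.05). At 99% of that stretch the path is not yet at its end: the energy there lies 14.0 kcal/mol above the minimum at the product end of the path. For the whole step the calculation gives a 27.2 kcal/mol reaction energy in electronic energy between the minima at the two ends of the path at B3LYP-D3(BJ)/def2-SVP in the gas phase.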